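The question is how high the barrier of the step `C[S@@:7](=[O:1])[C@@:2]1(Cc2ccccc2)CC[CH2:5]1>>C[S:7][OH:1].c1ccc(C[C:2]2=[CH:5]CC2)cc1` stands and what its transition state looks like. The forecaster thought that the sulfinyl oxygen O1 would reach across to H5 on the neighbouring ring carbon C5. The step drawn here, read from left to right, is a sulfoxide syn elimination.

Read from the drawing, S7 carries a methyl group and O1, and it is joined to C2. C2 also carries a benzyl group and is bonded to C5 within the ring. The carbocycle of the reactant has four members. On the product side stand the alkene `[CH:5]1=[C:2](Cc2ccccc2)CC1`, which keeps that ring with a double bond inside it, and the sulfur fragment `C[S:7][OH:1]`. As drawn, H5-O1 forms, H5-C5 and C2-S7 break, S7-O1 drops to a single bond, and C5-C2 rises to a double bond.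

The forecaster reasoned that the fully substituted carbon C2 would welcome loss of the sulfinyl fragment. It thought that the benzyl group would lend some stabilization to the developing alkene and to any positive character on C2. The sulfur fragment was thought to be a reasonable group to leave. The forecaster argued that a double bond inside the four-membered ring would add cost on the other side of the balance. It reasoned that the cyclic transition state would share an edge with that ring. The forecaster concluded that these gains and costs would balance into a single estimate for the barrier. For the geometry, the forecaster pictured H5 roughly midway between C5 and O1. It assumed that the H5-O1 distance would be that of a partial bond. It assumed that C2-S7 would be stretched well beyond its resting length and would remain unbroken. The forecaster concluded that a hydrogen transfer about midway and a partial cleavage of C2-S7 would place the transition state centrally along the path.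

The calculation answers the height first. Unless something else is named, barriers are counted from the reactant at its lowest located minimum and given in electronic energy, in the gas phase, at ωB97M-V/def2-TZVP//B3LYP-D3(BJ)/def2-SVP. For this step the calculation gives a 39.2 kcal/mol barrier at ωB97M-V/def2-TZVP//B3LYP-D3(BJ)/def2-SVP in the gas phase, in electronic energy, above the reactant at its lowest located minimum. The blind forecast of 32.0 kcal/mol for the barrier in electronic energy above the reactant at its lowest located minimum at ωB97M-V/def2-TZVP//B3LYP-D3(BJ)/def2-SVP in the gas phase turned out 7.2 kcal/mol too low. The two sides of the drawn equation differ by a reaction energy of 23.4 kcal/mol at ωB97M-V/def2-TZVP//B3LYP-D3(BJ)/def2-SVP in the gas phase, in electronic energy, between the separate, relaxed molecules of the two sides.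

Now the geometry. The path carries the carbon-sulfur bond from a C2-S7 distance of 1.87 Å at the reactant end of the path to a C2-S7 distance of 2.49 Å at the transition state. The forecast of 2.35 Å for C2-S7 turned out 0.14 Å too short, which counts as a hit. On the carbon side of H5, the path runs from an H5-C5 distance of 1.10 Å at the reactant end of the path to an H5-C5 distance of 1.33 Å at the transition state. The oxygen side of H5 ends at an H5-O1 distance of 0.98 Å at the product end of the path and passes on the way through an H5-O1 distance of 1.27 Å at the transition state. The forecast of 1.35 Å for H5-O1 turned out 0.08 Å too long, which counts as a hit.

Bond orders and charges come next, and here the charges are IAO charges and the bond orders are of Wiberg's kind, in the IAO basis, at B3LYP-D3(BJ)/def2-SVP. The hydrogen in transit shows an H5-O1 bond order of 0.42 at the transition state and an H5-C5 bond order of 0.47. In the heavy-atom framework stand a C2-S7 bond order of 0.35 and a C5-C2 bond order of 1.33. The bond order of H5-C5 at the transition state, 0.47, is larger than that of C2-S7, 0.35. Sulfur begins with a charge of 1.01 e on S7 at the reactant end of the path and stands with a charge of 0.58 e on S7 at the transition state. O1 pairs a charge of -0.88 e on O1 at the reactant end of the path with a charge of -0.69 e on O1 at the transition state. The migrating hydrogen goes from a charge of 0.14 e on H5 at the reactant end of the path to a charge of 0.23 e on H5 at the transition state. At C5 the same comparison gives a charge of -0.26 e on C5 at the reactant end of the path and a charge of -0.29 e on C5 at the transition state.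

The last question is how far each bond has come. H5-O1 stands at 50% of its change in bond order, and H5-C5 stands at 52% of its change in bond order. H5-C5 and H5-O1 are about equally far along at the transition state, and along the path H5-C5 and H5-O1 change together. For the carbon-sulfur bond, C2-S7 stands at 58% of its change in bond order at the transition state. On average the three forming and breaking bonds stand at 53% of their change in bond order. The calculation adds a synchronicity of 0.95 at the transition state, and the path runs in one stage. The blind forecast that the transition state would be central holds: this is a central transition state.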